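`C/[CH:8]=[N+:2](/C)[O-:4].C[C:3](C(F)(F)F)=[CH2:6]>>C[C@H:8]1[N:2](C)[O:4][C@:3](C)(C(F)(F)F)[CH2:6]1`

`C/[CH:8]=[N+:2](/C)[O-:4].CO[C:3](C)=[CH2:6]>>CO[C@@:3]1(C)[O:4][N:2](C)[C@H:8](C)[CH2:6]1`

Read from left to right, both reactions drawn here are of one class: each is a 1,3-dipolar cycloaddition of a nitrone to an alkene.

The trifluoromethyl member and the methoxy member start from the same nitrone and end in the same kind of ring. In that nitrone, C8 carries a methyl group and a hydrogen and is double-bonded to N2; N2 carries a second methyl group, a formal positive charge and O4, which holds the formal negative charge. The partner in each member is a terminal alkene: C6 is a bare methylene end, double-bonded to C3, and C3 carries a methyl group and one further group. In both reactions C8-C6 forms and O4-C3 forms, the C8-N2 double bond drops to a single bond, and the C6-C3 double bond drops to a single bond; no atom leaves. The one change is that further group: in the trifluoromethyl member it is trifluoromethyl, joined through its carbon, and in the methoxy member it is methoxy, joined through its oxygen. It sits directly on C3, an atom that takes on a new bond to O4. Each product is a saturated five-membered ring of O4, N2, C8, C6 and C3, with methyl groups on N2 and C8, and with C3 holding its methyl group and the changed group.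

The geometries come from the gas phase for both media; every barrier below is an electronic energy at B3LYP-D3(BJ)/def2-SVP; for either member a barrier is the height above the separated molecules; at 1.0 kcal/mol or less a gap counts as too close to call.

The trifluoromethyl member comes to a barrier of 6.4 kcal/mol in the gas phase, the methoxy member to one of 9.5 kcal/mol; the gap is 3.1 kcal/mol, and the lower barrier is the trifluoromethyl member's.

The trifluoromethyl member's barrier stands at 8.1 kcal/mol and the methoxy member's at 11.6 kcal/mol in a conductor-like polarizable continuum model of toluene; the trifluoromethyl member's is the lower by 3.5 kcal/mol.

Between the gas phase and the conductor-like model of toluene the two barriers move by +1.7 kcal/mol (the trifluoromethyl member) and +2.1 kcal/mol (the methoxy member); the methoxy member's barrier less the trifluoromethyl member's makes a gap of +3.1 kcal/mol before the change and of +3.5 kcal/mol after, a move of 0.4 kcal/mol.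

Across 348 counted pairs of 443 reactions in this class, the same change of medium moves a barrier by 1.7 kcal/mol in the median and a pair's gap by 0.3 kcal/mol, sizes without sign; eight of ten gaps move by 0.5 kcal/mol or less; where the gap is called in the gas phase, in 252 pairs, the order holds in the conductor-like model of toluene in 236, turns in none and is too close to call in 16; the class's count takes in this pair too.

Should a further pair of this class come up, what the gap is in the gas phase serves as the estimate in the conductor-like model of toluene, and eight of ten stay within 0.5 kcal/mol of that; a barrier by itself moves by 1.7 kcal/mol in the median, at least twice as far as a gap (0.3 kcal/mol); what is counted is what the change of medium does to a pair's gap, not the error of the continuum model.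

Worked on this pair: a move of 0.4 kcal/mol, within the allowance of 0.5 kcal/mol; the trifluoromethyl member has the lower barrier in the gas phase and in the conductor-like model of toluene alike: the order holds.

How often such an estimate holds was counted on some computed cases of the class; for further cases it may hold less often.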